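The ketene `C[C:6](=[O:1])[C:5](C1OCCO1)=[C:9]=[O:7]` carries two groups on C5: a dioxolane ring and an acetyl group, whose carbon C6 bears a methyl group and the carbonyl oxygen O1. Its other neighbour is C9, the central ketene carbon, which ends in O7. The alkyne `CO[C:8]#[CH:10]` has a methoxy group on C8 and a hydrogen on C10. The two partners give `CO[c:8]1[o:1][c:6](C)[c:5](C2OCCO2)[c:9](=[O:7])[cH:10]1`. The step drawn here, read from left to right, is a [4+2] cycloaddition of an alpha-oxoketene with an alkyne to a 4H-pyran-4-one. Two bonds form, O1-C8 and C9-C10. The new ring of the product has six members. In that ring C8 still bears the methoxy group, C6 the methyl group and C5 the dioxolane ring, and C9 keeps O7 as a carbonyl oxygen.

The forecaster reasoned that C9 should be strongly electrophilic, with O7 and the neighbouring ketone both draining electron density from it. The methoxy group on C8 should push electron density toward C10, which would make C10 the nucleophilic end of the alkyne. The forecaster expected O1 to be the nucleophilic end of the ketene partner and C8 to be the electron-poor alkyne carbon. With partners so complementary, C9-C10 should change first and O1-C8 should lag at the transition state. The path past the transition state should cross a zwitterion-like region before the ring closes at O1, which would give two stages over a single barrier. The forecaster reasoned that the step should be strongly exothermic, and it inferred that the transition state should be early. The forecaster assumed that the binding in the complex would have to be paid back, and that this cost would count in its estimate of the barrier.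

Now the path itself, from the reactant end. The level is B3LYP-D3(BJ)/def2-SVP in the gas phase and the energies are given in electronic energy, unless something else is named; a barrier is counted from the complex of the two partners. Charges are IAO charges and bond orders are Wiberg bond orders in the IAO basis. The atoms to watch are O1, C8, C9 and C10: 1% into the stretch of the path in which the bonds change, the electronic energy at B3LYP-D3(BJ)/def2-SVP in the gas phase stands at 11.5 kcal/mol above the complex of the two partners; O1-C8 is 2.68 Å long (bond order 0.02), C9-C10 is 2.44 Å long (0.11).

Where does the transition state lie? The transition state comes at 20% of the stretch of the path in which the bonds change. The blind forecast that the transition state would be early holds: judged by how far the bond changes have come, the transition state is early. The calculation gives a 13.9 kcal/mol barrier in electronic energy above the complex of the two partners at B3LYP-D3(BJ)/def2-SVP in the gas phase. Beside it stands an 18.7 kcal/mol barrier in electronic energy above the complex of the two partners at ωB97M-V/def2-TZVP//B3LYP-D3(BJ)/def2-SVP in the gas phase. On the height of that barrier, the blind forecast of 13.0 kcal/mol for the barrier in electronic energy above the complex of the two partners at B3LYP-D3(BJ)/def2-SVP in the gas phase was 0.9 kcal/mol too low, which counts as a hit.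

Do the two bonds change together or one after the other? The blind forecast that C9-C10 would change before O1-C8 along the path holds: along the path O1-C8 lags behind C9-C10. C9-C10 is further along than O1-C8 at the transition state. C9-C10 is half changed at 32% of the stretch of the path in which the bonds change, and O1-C8 is half changed at 69% of that stretch. As for the shape of the path, the blind forecast that the path would run in two stages does not hold: the path runs in one stage.

Then the eye returns to O1-C8 and C9-C10: 98% into the stretch of the path in which the bonds change, the electronic energy at B3LYP-D3(BJ)/def2-SVP in the gas phase stands at 48.1 kcal/mol below the complex of the two partners; O1-C8 is 1.42 Å long (bond order 0.99), C9-C10 is 1.47 Å long (1.06). The point at 98% of that stretch is not the path's end: its energy stands 16.6 kcal/mol above the minimum at the product end of the path. For the whole step, the calculation gives a -64.7 kcal/mol reaction energy in electronic energy between the minima at the two ends of the path at B3LYP-D3(BJ)/def2-SVP in the gas phase.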